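`[N-:5]=[N+:1]=[O:3].C=CCOC(=O)[CH:9]=[CH2:8]`

Five atoms carry the whole change: O3, N1 and N5 of `[N-:5]=[N+:1]=[O:3]`, and C8 and C9 of `C=CCOC(=O)[CH:9]=[CH2:8]`. At the saddle point these reacting atoms form a ring of five atoms, with the ester carbonyl group s-cis to the reacting C8-C9 double bond. What do the drawn structures demand? O3-C8 forms and N5-C9 forms. N1-O3 and C8-C9 each drop to a single bond, and C9 keeps the ester group in the product `C=CCOC(=O)[C@H:9]1[N:5]=[N:1][O:3][CH2:8]1`. The allyl end of the ester stays as it is drawn.

Reading the structures tells which bonds change. It tells nothing yet about the height of the climb. Before any energy is quoted, what has to be fixed is the convention: the level is B3LYP-D3(BJ)/def2-SVP in the gas phase and the energies are given in electronic energy, unless something else is named; a barrier is counted from the separated molecules.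

How high is the saddle point where its structure was optimised? The search for it ends with a barrier of 22.2 kcal/mol in electronic energy above the separated molecules at B3LYP-D3(BJ)/def2-SVP in the gas phase. And what separates the two sides? The same optimised structures yield a reaction energy in electronic energy between the separate, relaxed molecules of the two sides at B3LYP-D3(BJ)/def2-SVP in the gas phase that comes to -4.6 kcal/mol.

One number at one level is one number. What do the other levels say of the same structures? Take the namesakes of the home level to begin with. As a single point, going from B3LYP-D3(BJ)/def2-SVP to B3LYP/def2-SVP//B3LYP-D3(BJ)/def2-SVP, in electronic energy in the gas phase, raises the barrier, counted from the separated molecules, by 5.1 kcal/mol. The value itself is a barrier of 27.3 kcal/mol in electronic energy above the separated molecules at B3LYP/def2-SVP//B3LYP-D3(BJ)/def2-SVP in the gas phase. With the other basis set under that name, going from B3LYP-D3(BJ)/def2-SVP to B3LYP/6-31G(d)//B3LYP-D3(BJ)/def2-SVP, in electronic energy in the gas phase, raises the barrier, counted from the separated molecules, by 3.0 kcal/mol (this shift includes the effect of dropping the dispersion correction), and the result is a barrier of 25.2 kcal/mol in electronic energy above the separated molecules at B3LYP/6-31G(d)//B3LYP-D3(BJ)/def2-SVP in the gas phase.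

Next the levels with other names. What does the following one return? Here going from B3LYP-D3(BJ)/def2-SVP to M06-2X/6-311+G(d,p)//B3LYP-D3(BJ)/def2-SVP, in electronic energy in the gas phase, raises the barrier, counted from the separated molecules, by 4.3 kcal/mol. The climb comes out as a barrier of 26.6 kcal/mol in electronic energy above the separated molecules at M06-2X/6-311+G(d,p)//B3LYP-D3(BJ)/def2-SVP in the gas phase.

Two levels remain, sharing a name and differing in basis set. For one of them, going from B3LYP-D3(BJ)/def2-SVP to ωB97X-D/6-311+G(d,p)//B3LYP-D3(BJ)/def2-SVP, in electronic energy in the gas phase, raises the barrier, counted from the separated molecules, by 5.2 kcal/mol. For its partner, going from B3LYP-D3(BJ)/def2-SVP to ωB97X-D/def2-TZVP//B3LYP-D3(BJ)/def2-SVP, in electronic energy in the gas phase, raises the barrier, counted from the separated molecules, by 8.0 kcal/mol.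

What of the reaction energy at that closing level? The single points return a reaction energy in electronic energy between the separate, relaxed molecules of the two sides at ωB97X-D/def2-TZVP//B3LYP-D3(BJ)/def2-SVP in the gas phase that comes to -4.5 kcal/mol.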